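What sits on the atoms that must react? In the azide `C=C[N:5]=[N+:4]=[N-:2]` the vinyl group is bonded to N5, N4 stands in the middle of the chain, and N2 is the bare terminal nitrogen. In the alkyne `Clc1ccc([C:6]#[CH:1])cc1` the chlorophenyl ring is bonded to C6, while C1 carries a hydrogen.

Which new bonds can these ends make? The two azide ends can meet the two alkyne carbons in two pairings. On the substituted carbon at terminal nitrogen path, `C=C[N:5]=[N+:4]=[N-:2].Clc1ccc([C:6]#[CH:1])cc1>>C=C[n:5]1[n:4][n:2][c:6](-c2ccc(Cl)cc2)[cH:1]1`, N5-C1 forms and N2-C6 forms. On the substituted carbon at substituted nitrogen path, `C=C[N:5]=[N+:4]=[N-:2].Clc1ccc([C:6]#[CH:1])cc1>>C=C[n:5]1[n:4][n:2][cH:1][c:6]1-c1ccc(Cl)cc1`, N5-C6 forms and N2-C1 forms. Each product ring holds five atoms. In `C=C[n:5]1[cH:1][c:6](-c2ccc(Cl)cc2)[n:2][n:4]1` the chlorophenyl ring stands on C6, and C6 is bonded to N2. In `C=C[n:5]1[n:4][n:2][cH:1][c:6]1-c1ccc(Cl)cc1` the same ring stands on C6, and C6 is bonded to N5, the atom with the vinyl group.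

Which pairing should come with the lower barrier? The forecaster mistook N2 for the nucleophilic end of the azide, which is in fact the substituted nitrogen N5. It reasoned that C1 would be the receiving end of the alkyne, with the chlorophenyl ring polarizing the triple bond in that sense. Pairing N2 with C1 would then be the electronically matched arrangement. On that same path the vinyl group would stand next to the aryl ring, and this should carry a penalty. The forecaster expected that the electronic preference would outweigh this penalty and that the path with C6 at N5 would have the lower barrier. It guessed a size for the gap as well.

Here the level is ωB97M-V/def2-TZVP//B3LYP-D3(BJ)/def2-SVP in the gas phase, energies are told in electronic energy and a barrier is measured from the separated molecules, save where something else is named. The blind forecast that the substituted carbon at substituted nitrogen path would have the lower barrier holds: the barrier in electronic energy above the separated molecules at ωB97M-V/def2-TZVP//B3LYP-D3(BJ)/def2-SVP in the gas phase on the substituted carbon at substituted nitrogen path, 20.0 kcal/mol, is lower than that on the substituted carbon at terminal nitrogen path, 21.4 kcal/mol. As for the size, the blind forecast of 1.2 kcal/mol for the gap by which the substituted carbon at substituted nitrogen path would lie below the other, both barriers taken in electronic energy above the separated molecules at ωB97M-V/def2-TZVP//B3LYP-D3(BJ)/def2-SVP in the gas phase, came out 0.2 kcal/mol too small, which counts as a hit.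

How do the two paths stand once their barriers are set side by side? The barrier in electronic energy above the separated molecules at ωB97M-V/def2-TZVP//B3LYP-D3(BJ)/def2-SVP in the gas phase of the substituted carbon at terminal nitrogen path lies 1.4 kcal/mol above that of the substituted carbon at substituted nitrogen path. The substituted carbon at substituted nitrogen path is favoured over the substituted carbon at terminal nitrogen path, of the paths computed.

How far have the bonds come at the two saddle points? Bond orders are Wiberg bond orders in the IAO basis and charges are IAO charges, at B3LYP-D3(BJ)/def2-SVP. The transition state is early in both paths. For the pairing of C1 with N5, N5-C1 at the transition state of the substituted carbon at terminal nitrogen path, 2.17 Å, is shorter than N2-C6, 2.22 Å, and at the transition state of the substituted carbon at terminal nitrogen path, N5-C1 and N2-C6 are about equally far along. Turning to the pairing of C6 with N5, N5-C6 at the transition state of the substituted carbon at substituted nitrogen path, 2.27 Å, is longer than N2-C1, 2.09 Å.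

Where do the charges stand? The alkyne carbons carry a charge of 0.00 e on C6 at the transition state of the substituted carbon at substituted nitrogen path and a charge of -0.21 e on C1. Their counterparts are a charge of -0.05 e on C6 at the transition state of the substituted carbon at terminal nitrogen path and a charge of -0.18 e on C1. At the azide end, the charge on N2 at the transition state of the substituted carbon at substituted nitrogen path, -0.13 e, and that at the transition state of the substituted carbon at terminal nitrogen path, -0.14 e, are about the same.

And the two products? The reaction energy in electronic energy between the separate, relaxed molecules of the two sides at ωB97M-V/def2-TZVP//B3LYP-D3(BJ)/def2-SVP in the gas phase on the substituted carbon at terminal nitrogen path, -73.0 kcal/mol, is lower than that on the substituted carbon at substituted nitrogen path, -70.7 kcal/mol.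

What remains is the second pair of barriers. The barrier in electronic energy above the separated molecules at B3LYP-D3(BJ)/def2-SVP in the gas phase on the substituted carbon at substituted nitrogen path, 13.5 kcal/mol, is lower than that on the substituted carbon at terminal nitrogen path, 15.2 kcal/mol.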